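`O=[C:4]=[CH:3]F.O=[N+]([O-])c1cccc([CH:7]=[O:2])c1`

The question is what replacing fluorine by chlorine on C3 of a haloketene does to the barrier of its addition to meta-nitrobenzaldehyde, and what differs at the transition state. In `O=[C:4]=[CH:3]F` and `O=[C:4]=[CH:3]Cl` the halogen sits on C3, the end carbon of the ketene, and C4 beside it carries the ketene oxygen. The aldehyde `[O:2]=[CH:7]c1cccc([N+](=O)[O-])c1` brings C7, which bears the benzene ring, and its oxygen O2. The nitro group sits on that ring, meta to C7, and does not vary. Two bonds form, C3-C7 and C4-O2. The product is drawn with a four-membered ring containing one oxygen. The one change stands directly on an atom that gains a bond, and next to C4, which gains the other.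

The forecaster reasoned that both halogens would pull electron density from C3 and make C4 more electrophilic. It reasoned that the same pull would leave C3 less able to donate into the forming C3-C7 bond. The forecaster expected chlorine to accommodate negative charge on the ketene fragment better than fluorine because chlorine is larger and more polarizable. The forecaster concluded that the chloro member would have the lower barrier, and it guessed a figure for the gap between the two.

Unless something else is named, an energy here is an electronic energy at ωB97M-V/def2-TZVP on geometries from B3LYP-D3(BJ)/def2-SVP in the gas phase, and a barrier is counted from the separated molecules. The blind forecast that the chloro member would have the lower barrier does not hold: the barrier in electronic energy above the separated molecules at ωB97M-V/def2-TZVP//B3LYP-D3(BJ)/def2-SVP in the gas phase for the chloro member, 17.0 kcal/mol, is higher than that for the fluoro member, 11.8 kcal/mol. On the size of the gap, the blind forecast of 1.5 kcal/mol for the gap by which the chloro member would lie below the other, both barriers taken in electronic energy above the separated molecules at ωB97M-V/def2-TZVP//B3LYP-D3(BJ)/def2-SVP in the gas phase, came out 6.7 kcal/mol too large. Set side by side, the barrier in electronic energy above the separated molecules at ωB97M-V/def2-TZVP//B3LYP-D3(BJ)/def2-SVP in the gas phase of the chloro member lies 5.2 kcal/mol above that of the fluoro member. Beside it stands a second pair of barriers: the barrier in electronic energy above the separated molecules at B3LYP-D3(BJ)/def2-SVP in the gas phase for the chloro member, 10.4 kcal/mol, is higher than that for the fluoro member, 6.3 kcal/mol.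

Charges are IAO charges and bond orders are Wiberg bond orders in the IAO basis, at B3LYP-D3(BJ)/def2-SVP. The halogen stands on C3. The bond to ask about then is C3-C7. The two members are about the same in the C3-C7 distance and the charge on C7, all at the transition state. For the other new bond, C4-O2, C4-O2 at the transition state of the fluoro member, 1.76 Å, is longer than that bond at the transition state of the chloro member, 1.66 Å. C4-O2 is further along than C3-C7 at the transition state of the chloro member. The transition state is early in both members.

Now the two carbons of the ketene. On the carbon that bears the halogen, the charge on C3 at the transition state of the fluoro member, -0.04 e, is more positive than that at the transition state of the chloro member, -0.34 e. For its neighbour, the charge on C4 at the transition state of the fluoro member, 0.40 e, is more negative than that at the transition state of the chloro member, 0.43 e. At the end of the step, the reaction energy in electronic energy between the separate, relaxed molecules of the two sides at ωB97M-V/def2-TZVP//B3LYP-D3(BJ)/def2-SVP in the gas phase for the fluoro member, -41.6 kcal/mol, is lower than that for the chloro member, -34.6 kcal/mol.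

Does the C4-O2 distance at the transition state go along with the barrier here?

In this pair the lower barrier in electronic energy above the separated molecules at ωB97M-V/def2-TZVP//B3LYP-D3(BJ)/def2-SVP in the gas phase goes with the longer C4-O2 distance at the transition state.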